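In `C/[CH:7]=[S+:5]/[O-:4]` a methyl group stands on C7, which is doubly bonded to S5, and S5 carries the terminal oxygen O4. As drawn, S5 bears a formal positive charge and O4 a formal negative charge. In `[CH2:8]=[CH:3]OC` a methoxy group stands on C3, and C8 is a methylene end. Two bonds form in this step: C7-C3 forms and O4-C8 forms. C7-S5 drops to a single bond, and C3-C8 drops to a single bond. The product `CO[C@H:3]1[CH2:8][O:4][S:5][C@@H:7]1C` is a five-membered ring that holds C3, C7, S5, O4 and C8.

From these structures the forecaster reasoned that O4 would be nucleophilic and C7 electrophilic. It reasoned that C8 would be nucleophilic as well. The forecaster judged that O4 meeting C8 would be an imperfect match. It expected that mismatch and the weak dipole character of the three-atom unit to keep the barrier from being low. For the reaction energy, the forecaster argued that the carbon-sulfur double bond would be weak and that the new sigma bonds would be strong. It expected the loss of charge separation to add to the stabilization.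

The transition state is exo, with the reacting atoms in a ring of five atoms. How high does it stand? To fix the terms of the answer, the level is ωB97M-V/def2-TZVP//B3LYP-D3(BJ)/def2-SVP in the gas phase and the energies are given in electronic energy, unless something else is named; a barrier is counted from the separated molecules. Counted in this way, the calculation finds a barrier in electronic energy above the separated molecules at ωB97M-V/def2-TZVP//B3LYP-D3(BJ)/def2-SVP in the gas phase that comes to 26.9 kcal/mol. The blind forecast of 14.0 kcal/mol for the barrier in electronic energy above the separated molecules at ωB97M-V/def2-TZVP//B3LYP-D3(BJ)/def2-SVP in the gas phase lies 12.9 kcal/mol under the calculated value. Ring closure to the product comes with a -29.7 kcal/mol reaction energy in electronic energy between the separate, relaxed molecules of the two sides at ωB97M-V/def2-TZVP//B3LYP-D3(BJ)/def2-SVP in the gas phase. As for the overall balance, the blind forecast of -31.0 kcal/mol for the reaction energy in electronic energy between the separate, relaxed molecules of the two sides at ωB97M-V/def2-TZVP//B3LYP-D3(BJ)/def2-SVP in the gas phase lies 1.3 kcal/mol under the calculated value and counts as a hit.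

The bare electronic energy is one way among several to quote the height of the saddle point. Vibrations enter first through the zero-point energy, which gives a barrier in electronic energy with zero-point energy above the separated molecules at ωB97M-V/def2-TZVP//B3LYP-D3(BJ)/def2-SVP in the gas phase that comes to 28.2 kcal/mol. Next in the sequence stands a barrier in enthalpy above the separated molecules at ωB97M-V/def2-TZVP//B3LYP-D3(BJ)/def2-SVP in the gas phase that comes to 27.5 kcal/mol. Passing to free energy, the same saddle point has a barrier in free energy (harmonic, 1 atm) above the separated molecules at ωB97M-V/def2-TZVP//B3LYP-D3(BJ)/def2-SVP in the gas phase that comes to 40.5 kcal/mol. The treatment of low modes after Grimme gives each vibration an entropy between that of a harmonic oscillator and that of a free rotor, the softer the vibration the closer to the rotor, while zero-point energy and enthalpy stay harmonic. Applied here, it yields a barrier in free energy (low modes after Grimme, 1 atm) above the separated molecules at ωB97M-V/def2-TZVP//B3LYP-D3(BJ)/def2-SVP in the gas phase that comes to 41.0 kcal/mol. The standard state is the remaining change, and it brings a barrier in free energy (low modes after Grimme, 1 M) above the separated molecules at ωB97M-V/def2-TZVP//B3LYP-D3(BJ)/def2-SVP in the gas phase that comes to 39.1 kcal/mol. The harmonic counterpart on that standard state is a barrier in free energy (harmonic, 1 M) above the separated molecules at ωB97M-V/def2-TZVP//B3LYP-D3(BJ)/def2-SVP in the gas phase that comes to 38.6 kcal/mol.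

From where is the climb counted? So far the zero has been the separated molecules. The complex of the two partners offers a second zero, and from it the calculation has a barrier in electronic energy above the complex of the two partners at ωB97M-V/def2-TZVP//B3LYP-D3(BJ)/def2-SVP in the gas phase that comes to 31.8 kcal/mol. The low-mode free energy from that zero comes out as a barrier in free energy (low modes after Grimme, 1 M) above the complex of the two partners at ωB97M-V/def2-TZVP//B3LYP-D3(BJ)/def2-SVP in the gas phase that comes to 33.8 kcal/mol.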